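`FC[C:6](CF)=[O+:1][O-:8].Brc1ccc(C[OH:9])cc1`

Start with the bonds: C6-O9 and O8-H9 have to be made, O9-H9 has to be broken, and you can read all three off the reaction as drawn, `FC[C:6](CF)=[O+:1][O-:8].Brc1ccc(C[OH:9])cc1>>FC[C:6](CF)([O:1][OH:8])[O:9]Cc1ccc(Br)cc1`. The step drawn here, read from left to right, is an addition of the O-H bond of a single water or alcohol molecule across a carbonyl oxide, computed in the gas phase.

Let us take the two partners in turn. The left-hand one is `FC[C:6](CF)=[O+:1][O-:8]`. You see C6 carrying two fluoromethyl groups and joined by a double bond to O1; O1 bears the formal plus charge, and O8, bonded to O1, bears the formal minus charge. The other partner is `Brc1ccc(C[OH:9])cc1`, an alcohol: O9 holds H9 and is joined to a methylene carbon, and that carbon is attached to a ring of six carbons that also bears a bromine atom.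

Now compare the right-hand side. C6 has four single bonds: two to the fluoromethyl groups, one to O1 and one to O9. C6-O1 drops to a single bond. O1 and O8 carry no formal charges there, and the former H9 is bonded to O8. So H9 changes partners, from O9 to O8, and O9 gets a new bond to C6.

The drawing tells you which atoms change partners. It leaves open how high the path climbs, where the transition state stands and how the bonds move relative to each other. For those you need the calculation, and two conventions come with its numbers. Unless something else is named, barriers are counted from the complex of the two partners and given in electronic energy, in the gas phase, at B3LYP-D3(BJ)/def2-SVP. The charges are IAO charges and the bond orders are of Wiberg's kind, in the IAO basis.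

Now walk along the path from the reactant end, and keep your eye on C6-O9, O8-H9 and O9-H9. 1% into the stretch of the path in which the bonds change, the electronic energy at B3LYP-D3(BJ)/def2-SVP in the gas phase stands at 8.1 kcal/mol above the complex of the two partners; C6-O9 is 2.30 Å long (bond order 0.12), O8-H9 is 1.70 Å long (0.15), O9-H9 is 1.00 Å long (0.73).

How high is the climb for H9 moving from O9 to O8? The calculation finds a barrier that comes to 10.7 kcal/mol above the complex of the two partners, in electronic energy at B3LYP-D3(BJ)/def2-SVP in the gas phase, and beside it stands a barrier that comes to 10.7 kcal/mol above the complex of the two partners, in electronic energy at ωB97M-V/def2-TZVP//B3LYP-D3(BJ)/def2-SVP in the gas phase.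

Where along the path do C6, O9 and H9 reach the transition state? The transition state lies at 32% of the stretch of the path in which the bonds change. And how far have C6-O9, O8-H9 and O9-H9 changed there? At the transition state the three forming and breaking bonds stand, on average, at 27% of their change in bond order; under 40% counts as early and over 60% as late, so it is early; the per cent of the stretch measures something else, the place on the way.

What about H9 itself: do O8-H9 and O9-H9 change together, or one after the other? Along the path O8-H9 and O9-H9 change together. And where do C6-O9, O8-H9 and O9-H9 each reach half of their change? C6-O9 reaches half of its change at 42% of the stretch of the path in which the bonds change; O8-H9 reaches half of its change at 40% of that stretch; O9-H9 reaches half of its change at 41% of that stretch. The path runs in one stage.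

Now go on along the path and look at C6-O9, O8-H9 and O9-H9 once more. 76% into the stretch of the path in which the bonds change, the electronic energy at B3LYP-D3(BJ)/def2-SVP in the gas phase stands at 12.9 kcal/mol below the complex of the two partners; C6-O9 is 1.62 Å long (bond order 0.80), O8-H9 is 0.99 Å long (0.75), O9-H9 is 1.66 Å long (0.12). Note that the point at 76% of that stretch is not the path's end: its energy stands 14.9 kcal/mol above the minimum at the product end of the path. The step as a whole has a -27.8 kcal/mol reaction energy between the minima at the two ends of the path, in electronic energy at B3LYP-D3(BJ)/def2-SVP in the gas phase.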